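Looking at `[CH3:4][N:8]1[C@H:9]2[C@H:1]3C[C@@H]1[C@H]32` next to `[CH2-:4][N+:8]1=[CH:9][C@H]2[CH2:1]C[C@H]21`, the forecaster thought of a hydrogen shift tied to a ring opening. The drawn structures say what has to happen. The methyl carbon C4 sits on N8 and carries H4. C9 is bonded to N8 and to C1. In the product the former H4 sits on C1, C9 and C1 are no longer joined, C9 is drawn with a double bond to N8, and C4 is left with a formal negative charge next to a formally positive nitrogen. The bond C1-H4 forms, while C4-H4 breaks and C9-C1 breaks. The whole change reads `C1[C@@H]2[C@H]3[C@@H:9]([N:8]2[CH3:4])[C@@H:1]13>>C1[C@@H]2[C@@H]([CH:9]=[N+:8]2[CH2-:4])[CH2:1]1`.

The forecaster reasoned that opening the small fused rings should take something off the cost of such a shift. It reasoned also that the product, with its separated charges in a framework that is still bicyclic, would lie above the reactant, and that the transition state should therefore be late. The forecaster argued that C4-H4 would have to be clearly stretched, and that C9-C1 would have to be largely cut, before the double bond from C9 to N8 could support the negative charge growing on C4. The forecaster pictured a tight cyclic arrangement of the reacting atoms leading to a high-energy product, and it expected the barrier to be set by these two things, softened by the opening of the rings.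

Now to the computed path. In the calculation the path runs in one stage, and the reacting atoms form a ring of five at the saddle point. The geometry comes before the energy. The hydrogen starts out bound to the methyl carbon, with C4-H4 at 1.11 Å at the reactant end of the path. The optimised saddle point has C4-H4 at 1.48 Å at the transition state. On this distance, the forecast of 1.40 Å for C4-H4 was 0.08 Å too short, which counts as a hit. The partner carbon is also within reach of the hydrogen there: C1-H4 at the transition state, 1.54 Å, is longer than C4-H4, 1.48 Å.

The ring bond is the next thing to look at. It begins as C9-C1 at 1.56 Å at the reactant end of the path, and the saddle point shows C9-C1 at 2.28 Å at the transition state. The forecast of 2.15 Å for C9-C1 was 0.13 Å too short, which counts as a hit.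

How far has each bond come at that point? A word on the measures used: the bond orders are of Wiberg's kind, in the IAO basis and the charges are IAO charges, at B3LYP-D3(BJ)/def2-SVP. For the hydrogen leaving the methyl group, C4-H4 has covered 48% of the way to its product bond order at the transition state, and for its arrival on the ring carbon, C1-H4 has covered 48% of the way to its product bond order. For the ring bond, C9-C1 has covered 71% of the way to its product bond order. In the calculation on average the three forming and breaking bonds stand at 55% of their change in bond order. As to where the saddle point lies along the way, the blind forecast that the transition state would be late does not hold: the transition state is central.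

What remains is the price of the step. For the energies, energies are given in electronic energy at ωB97M-V/def2-TZVP//B3LYP-D3(BJ)/def2-SVP in the gas phase, unless something else is named, and a barrier is counted from the minimum at the reactant end of the path. The two ends of the path are separated by a reaction energy of 13.1 kcal/mol in electronic energy between the minima at the two ends of the path at ωB97M-V/def2-TZVP//B3LYP-D3(BJ)/def2-SVP in the gas phase. The climb to the saddle point comes out as a 72.3 kcal/mol barrier in electronic energy above the minimum at the reactant end of the path at ωB97M-V/def2-TZVP//B3LYP-D3(BJ)/def2-SVP in the gas phase. Against that figure, the blind forecast of 47.0 kcal/mol for the barrier in electronic energy above the minimum at the reactant end of the path at ωB97M-V/def2-TZVP//B3LYP-D3(BJ)/def2-SVP in the gas phase was 25.3 kcal/mol too low.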